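`CC[N+:8](=[CH2:4])[C-:6](C)[CH:5]=[C:9](C)[CH3:3]`

On N8 stand an ethyl group, the methylene carbon C4 and C6. C6 carries a methyl group and is joined to C5; C5 is double-bonded to C9, which bears two methyl groups, one of them C3 with the migrating hydrogen H3. N8 carries the formal positive charge and C6 the formal negative charge. The reaction as drawn is `CC[N+:8](=[CH2:4])[C-:6](C)[CH:5]=[C:9](C)[CH3:3]>>CC[N:8]([CH3:4])/[C:6](C)=[CH:5]\[C:9](C)=[CH2:3]`. As drawn, from left to right, this step is a [1,6] shift of hydrogen from a methyl group, cis to the dipole on the far carbon of the vinyl group, to the methylene end of a vinyl azomethine ylide, giving an N-methyl-1-aminodiene.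

H3-C3 breaks and H3-C4 forms. C3-C9 rises to a double bond, and so does C5-C6; C9-C5 drops to a single bond, and so does N8-C4. The drawn product carries neither formal charge. The ethyl group stays on N8 and the methyl group stays on C6.

The drawing leaves two questions open. How high is the barrier, and how far does its number differ from level to level? The saddle point and the minima on both sides were optimised at B3LYP-D3(BJ)/def2-SVP in the gas phase; three further levels are single points on those geometries. From here on, unless the sentence names something else, read every energy as electronic energy at B3LYP-D3(BJ)/def2-SVP in the gas phase and every barrier as measured from the reactant at its lowest located minimum.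

What does another basis set do, with the functional kept? With B3LYP-D3(BJ)/def2-SVP as the reference, B3LYP-D3(BJ)/6-31G(d)//B3LYP-D3(BJ)/def2-SVP moves the barrier, counted from the reactant at its lowest located minimum, by no more than 0.1 kcal/mol, in electronic energy in the gas phase: the two values count as about the same. A second basis set comes next: with B3LYP-D3(BJ)/def2-SVP as the reference, B3LYP-D3(BJ)/def2-TZVP//B3LYP-D3(BJ)/def2-SVP gives a barrier, counted from the reactant at its lowest located minimum, that is 2.2 kcal/mol higher, in electronic energy in the gas phase. Last stands a different functional on the basis set of the reference: with B3LYP-D3(BJ)/def2-SVP as the reference, ωB97X-D/def2-SVP//B3LYP-D3(BJ)/def2-SVP moves the barrier, counted from the reactant at its lowest located minimum, by no more than 0.7 kcal/mol, in electronic energy in the gas phase: the two values count as about the same.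

Now the barriers themselves, in the same sequence of levels, beginning with the reference. The calculation assigns the step a barrier of 6.7 kcal/mol in electronic energy above the reactant at its lowest located minimum at B3LYP-D3(BJ)/def2-SVP in the gas phase. The first single point yields a barrier of 6.6 kcal/mol in electronic energy above the reactant at its lowest located minimum at B3LYP-D3(BJ)/6-31G(d)//B3LYP-D3(BJ)/def2-SVP in the gas phase. The second yields a barrier of 8.9 kcal/mol in electronic energy above the reactant at its lowest located minimum at B3LYP-D3(BJ)/def2-TZVP//B3LYP-D3(BJ)/def2-SVP in the gas phase. The third yields a barrier of 6.0 kcal/mol in electronic energy above the reactant at its lowest located minimum at ωB97X-D/def2-SVP//B3LYP-D3(BJ)/def2-SVP in the gas phase.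

What lies between the two ends of the step? At the reference, the computed result is a reaction energy that comes to -19.3 kcal/mol in electronic energy between the reactant and the product, each at its lowest located minimum at B3LYP-D3(BJ)/def2-SVP in the gas phase. The first single point has a reaction energy that comes to -20.5 kcal/mol in electronic energy between the reactant and the product, each at its lowest located minimum at B3LYP-D3(BJ)/6-31G(d)//B3LYP-D3(BJ)/def2-SVP in the gas phase. The second has a reaction energy that comes to -18.8 kcal/mol in electronic energy between the reactant and the product, each at its lowest located minimum at B3LYP-D3(BJ)/def2-TZVP//B3LYP-D3(BJ)/def2-SVP in the gas phase. The third has a reaction energy that comes to -23.4 kcal/mol in electronic energy between the reactant and the product, each at its lowest located minimum at ωB97X-D/def2-SVP//B3LYP-D3(BJ)/def2-SVP in the gas phase.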